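Bonds to make and break, straight off `[CH:6]#[N+:2][NH-:1].FC(F)(F)/[N:3]=[CH:4]/c1ccccc1>>FC(F)(F)[N:3]1[CH:6]=[N:2][NH:1][C@@H:4]1c1ccccc1`: C6-N3 and N1-C4 are the two that form. As drawn, from left to right, this step is a 1,3-dipolar cycloaddition of a nitrile imine to an imine. No atom pair bonded on the left ends up unbonded on the right, and the remaining changes are changes of drawn bond multiplicity. The nitrile imine is `[CH:6]#[N+:2][NH-:1]`, a chain of three heavy atoms. C6 is its end carbon, with one hydrogen and a triple bond to N2. N2 bears the formal plus charge and has a single bond to N1. N1 bears the formal minus charge and one hydrogen. The imine is `FC(F)(F)/[N:3]=[CH:4]/c1ccccc1`, with a double bond between N3 and C4. N3 carries the trifluoromethyl group, and C4 carries one hydrogen and the phenyl ring. The product is `FC(F)(F)[N:3]1[CH:6]=[N:2][NH:1][C@@H:4]1c1ccccc1`, with a ring of five atoms: N3, C6, N2, N1 and C4. It carries no formal charges. C6-N2 is drawn as a triple bond on the left and a double bond on the right. N3-C4 drops to a single bond. In the product, N3 is bonded to three carbons: C6, C4 and the carbon of the trifluoromethyl group. C4 is bonded to N3, N1, one hydrogen and the phenyl ring, and it is a stereocentre, drawn with one configuration. N1 is bonded to N2, C4 and its hydrogen. The energies are electronic, in the gas phase; by reaction energy is meant the difference between the separate, relaxed molecules of the two sides; the geometries come from B3LYP-D3(BJ)/def2-SVP and stay the same at both levels. For this step the calculation gives a reaction energy of -53.9 kcal/mol at B3LYP-D3(BJ)/def2-SVP and of -46.2 kcal/mol at B3LYP-D3(BJ)/def2-TZVP, a shift of +7.7 kcal/mol. Among the 56 steps counted for this class, the median shift is +7.8 kcal/mol, with eight of ten between +6.6 kcal/mol and +9.8 kcal/mol; this step is among those counted and lies inside that span. With a further step of this class in hand, add 7.8 kcal/mol to the value at B3LYP-D3(BJ)/def2-SVP, and the result estimates that step's reaction energy at B3LYP-D3(BJ)/def2-TZVP, with a margin of 2.0 kcal/mol (how far that span reaches from its median); that margin is on the change of level alone. Worked on this step, -53.9 kcal/mol plus 7.8 kcal/mol makes -46.1 kcal/mol; the value computed at B3LYP-D3(BJ)/def2-TZVP is -46.2 kcal/mol, 0.1 kcal/mol away, inside the margin; without the median shift the two values lie 7.7 kcal/mol apart. B3LYP-D3(BJ)/def2-TZVP puts this step's reaction energy too high: on the same geometries ωB97M-V/def2-TZVP gives -58.4 kcal/mol.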